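I read the two molecules as drawn. One molecule is the nitrile oxide `Fc1ccccc1[C:6]#[N+:3][O-:4]`. C6 carries the fluorophenyl ring directly. N3 stands between C6 and O4, with the formal plus on N3 and the formal minus on O4. O4 carries nothing else. The fluorine sits on the ring, next to the ring carbon joined to C6. The other molecule is the alkyne `COC[C:7]#[CH:5]`. C7 carries the methoxymethyl group. C5 carries only its hydrogen. So the two ends of the alkyne differ, and the two ends of the dipole differ.

Two ends against two ends give me two ways to join them. Each way forms two bonds and closes a five-membered ring of O4, N3, C6 and the two alkyne carbons. I take the substituted carbon at carbon path: `Fc1ccccc1[C:6]#[N+:3][O-:4].COC[C:7]#[CH:5]>>COC[c:7]1[c:6](-c2ccccc2F)[n:3][o:4][cH:5]1`. Here C6-C7 forms and O4-C5 forms. In this product the methoxymethyl group and the fluorophenyl ring stand on neighbouring ring carbons. Then I take the substituted carbon at oxygen path: `Fc1ccccc1[C:6]#[N+:3][O-:4].COC[C:7]#[CH:5]>>COC[c:7]1[o:4][n:3][c:6](-c2ccccc2F)[cH:5]1`. Here C6-C5 forms and O4-C7 forms. In this product C5 keeps its hydrogen and stands between C6 and C7, and the carbon with the methoxymethyl group is joined to O4.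

Which way should it go? The forecaster reasoned that C6 is the occupied end of the dipole and that O4 is the bare end. It argued that joining C7 to C6 would force the two groups together across the forming bond. It reasoned that joining C7 to O4 would keep them apart. The forecaster thought that the accepting orbital of the dipole would be concentrated on C6. It thought that C5 would be the electron-rich end of the alkyne. It reasoned that the strongest bonding would come from pairing C6 with C5. The forecaster expected that the substituted carbon at oxygen path would have the lower barrier.

Energies are given in electronic energy at ωB97M-V/def2-TZVP//B3LYP-D3(BJ)/def2-SVP in the gas phase, unless something else is named, and a barrier is counted from the separated molecules. The blind forecast that the substituted carbon at oxygen path would have the lower barrier does not hold: the barrier in electronic energy above the separated molecules at ωB97M-V/def2-TZVP//B3LYP-D3(BJ)/def2-SVP in the gas phase on the substituted carbon at oxygen path, 13.0 kcal/mol, and that on the substituted carbon at carbon path, 13.4 kcal/mol, are about the same.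

I go to the transition states now. At each one the reacting atoms form a ring of five atoms. The bond orders are of Wiberg's kind, in the IAO basis, at B3LYP-D3(BJ)/def2-SVP. I begin with the substituted carbon at carbon path. Its optimised structure has lengths of 2.29 Å for C6-C7 and 2.23 Å for O4-C5 at the transition state of the substituted carbon at carbon path. The two forming bonds have made 20% of their change in bond order on average. At the transition state of the substituted carbon at carbon path, C6-C7 and O4-C5 are about equally far along.

I turn to the substituted carbon at oxygen path. Its saddle point has lengths of 2.20 Å for C6-C5 and 2.37 Å for O4-C7 at the transition state of the substituted carbon at oxygen path. The two forming bonds have made 19% of their change in bond order on average.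

I hold both saddle points in view now. What gap do the two barriers leave? The barrier in electronic energy above the separated molecules at ωB97M-V/def2-TZVP//B3LYP-D3(BJ)/def2-SVP in the gas phase of the substituted carbon at carbon path and that of the substituted carbon at oxygen path lie 0.4 kcal/mol apart, which counts as about the same. The substituted carbon at oxygen path and the substituted carbon at carbon path lie too close to name a winner.

I set the two structures side by side, one question at a time. How far have the forming bonds come? The mean share of their change in bond order that the two forming bonds have made at the transition state of the substituted carbon at oxygen path, 19%, and that at the transition state of the substituted carbon at carbon path, 20%, are about the same. The transition state is early in both paths. How evenly do the two bonds form? The synchronicity at the transition state of the substituted carbon at carbon path, 0.96, is larger than that at the transition state of the substituted carbon at oxygen path, 0.83.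

What about the two products? The reaction energy in electronic energy between the separate, relaxed molecules of the two sides at ωB97M-V/def2-TZVP//B3LYP-D3(BJ)/def2-SVP in the gas phase on the substituted carbon at carbon path, -84.8 kcal/mol, is higher than that on the substituted carbon at oxygen path, -86.6 kcal/mol.

One comparison remains, from the method behind the geometries. The barrier in electronic energy above the separated molecules at B3LYP-D3(BJ)/def2-SVP in the gas phase on the substituted carbon at oxygen path, 9.1 kcal/mol, and that on the substituted carbon at carbon path, 8.3 kcal/mol, are about the same.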